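Let us put the step on the board and read it slowly: `CO[C:2](=[CH2:3])/[CH:6]=[CH:8]/COC/[CH:7]=[CH:1]/C(F)(F)F>>CO[C:2]1=[CH:6][C@H:8]2COC[C@@H:7]2[C@@H:1](C(F)(F)F)[CH2:3]1`. The forecaster thought that C3, C2, C6 and C8 would act as the diene and that C7 and C1 would act as the dienophile. The step drawn here, read from left to right, is an intramolecular Diels-Alder reaction.

We begin with what the drawing itself gives us. C2 carries the methoxy group, and C1 carries the trifluoromethyl group. A chain of a methylene, an ether oxygen and a second methylene runs from C8 to C7. Two bonds form, C3-C1 and C8-C7, and we mark each pair of carbons on the board in its own colour. C2-C6 rises to a double bond. Each of C3-C2, C6-C8 and C1-C7 drops to a single bond. In the product we count a five-membered ring that holds the ether oxygen, fused to a six-membered ring of carbons that bears both the methoxy group and the trifluoromethyl group.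

What can we say with only these structures in front of us? The forecaster reasoned that the methoxy group on C2 would make the diene electron-rich. It reasoned that the trifluoromethyl group on C1 would make the dienophile electron-poor. The methoxy group should raise nucleophilic character mainly at C3. The trifluoromethyl group should make C7 the more electrophilic end of the dienophile. The tether should force C3 to pair with C1 and C8 with C7. The forecaster concluded that polarization would only partly assist that pairing. It expected this imperfect match to keep the barrier from being as low as in a well-matched pair. The forecaster expected C8-C7 to be noticeably shorter than C3-C1 at the transition state because the short chain would keep C8 close to C7. It reasoned that C3-C1 would have to bridge the more distant ends of the two partners. The forecaster pictured one bond advanced and the other lagging, and it concluded that the transition state would be central between reactant and product.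

Now we turn to the calculation, and we start with energies. Unless something else is named, an energy here is an electronic energy at ωB97M-V/def2-TZVP on geometries from B3LYP-D3(BJ)/def2-SVP in the gas phase, and a barrier is counted from the reactant at its lowest located minimum. For the step as a whole the calculation places a reaction energy of -38.6 kcal/mol in electronic energy between the separate, relaxed molecules of the two sides at ωB97M-V/def2-TZVP//B3LYP-D3(BJ)/def2-SVP in the gas phase. Next we ask what a surrounding medium does to the climb. Going from the gas phase to the SMD (solvation model based on density) continuum model of acetonitrile at B3LYP-D3(BJ)/def2-SVP, in electronic energy, moves the barrier, counted from the reactant at its lowest located minimum, by 0.1 kcal/mol, which counts as about the same. The second medium goes the same way on the board: going from the gas phase to the SMD (solvation model based on density) continuum model of toluene at B3LYP-D3(BJ)/def2-SVP, in electronic energy, moves the barrier, counted from the reactant at its lowest located minimum, by 0.2 kcal/mol, which counts as about the same. How high is the pass itself, method by method? Keeping the structures of the saddle point and of the minima on both sides as B3LYP-D3(BJ)/def2-SVP gave them, the barrier in electronic energy above the reactant at its lowest located minimum in the gas phase is 22.7 kcal/mol at B3LYP-D3(BJ)/def2-SVP, 20.8 kcal/mol at PBE0-D3(BJ)/def2-SVP, 26.5 kcal/mol at ωB97X-D/def2-SVP, 29.9 kcal/mol at ωB97X-D/def2-TZVP and 28.3 kcal/mol at ωB97M-V/def2-TZVP. The blind forecast of 25.0 kcal/mol for the barrier in electronic energy above the reactant at its lowest located minimum at ωB97M-V/def2-TZVP//B3LYP-D3(BJ)/def2-SVP in the gas phase was 3.3 kcal/mol too low.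

Now we walk over to the new bonds themselves. The ring fusion at this saddle point is trans. The optimised structure has a C3-C1 distance of 2.32 Å at the transition state. The forecast of 2.40 Å for C3-C1 was 0.08 Å too long, which counts as a hit. On the side of the chain we read a C8-C7 distance of 2.15 Å. The forecast of 2.15 Å for C8-C7 was exactly right, which counts as a hit. Set side by side, C3-C1 at the transition state, 2.32 Å, is longer than C8-C7, 2.15 Å. The finished rings show a C3-C1 distance of 1.56 Å at the product end of the path and a C8-C7 distance of 1.54 Å.

How far has the bonding moved by the top of the pass? By bond order is meant the Wiberg bond order in the IAO basis, by charge the IAO charge, at B3LYP-D3(BJ)/def2-SVP. The bond order of C3-C1 at the transition state, 0.34, and that of C8-C7, 0.36, are about the same. Within the four-carbon unit the saddle point has a bond order of 1.30 for C2-C6 at the transition state, a bond order of 1.44 for C3-C2 and a bond order of 1.49 for C6-C8. Across the dienophile we find a bond order of 1.46 for C1-C7. C3-C1 has made 35% of its change in bond order, and C8-C7 has made 37% of its change in bond order. C8-C7 and C3-C1 are about equally far along at the transition state, with a synchronicity of 0.97 at the transition state. The path runs in one stage. The two forming bonds have made 36% of their change in bond order on average at the transition state. The blind forecast that the transition state would be central does not hold: the transition state is early.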